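Which bonds change in the step `CCC(=O)C[CH2:7][N+:4]#[C-:6]>>CCC(=O)C[CH2:7][C:6]#[N:4]`, and how high is its barrier?

In the reactant `CCC(=O)C[CH2:7][N+:4]#[C-:6]`, the isocyano group sits on C7 through its nitrogen, N4, and its terminal carbon, C6, stands at the open end of the chain. C7 is a methylene carbon. Its other neighbour is a second methylene carbon, and that one is bonded to the carbonyl carbon of a ketone, whose other side bears an ethyl group. The product is `CCC(=O)C[CH2:7][C:6]#[N:4]`. As drawn, from left to right, this step is a rearrangement of an isocyanide to a nitrile.

Three atoms take part: C7, N4 and C6. As drawn, N4 has two neighbours, C7 and C6, and carries a formal positive charge. C6 has one neighbour, N4, and carries a formal negative charge. These two atoms are joined by a triple bond, and a triple bond joins them on both sides of the arrow. C7 carries two hydrogens and the rest of the chain, and both stay in place.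

Two bonds change. The bond C7-N4 breaks, and the bond C7-C6 forms. C7 therefore exchanges one atom of the group for the other as its neighbour. The ketone, the ethyl group and the methylene carbon next to C7 appear on both sides as drawn, and none of their bonds changes. Both sides hold the same atoms, with one molecule on the left and one on the right.

New in the product is the C7-C6 bond: C6 now bears C7 and N4, N4 is the terminal atom of a cyano group, and neither atom carries a formal charge.

Counted from the reactant at its lowest located minimum; in this class one molecule passes through the saddle point; all at B3LYP-D3(BJ)/def2-SVP, geometries and harmonic frequencies too, as an ideal gas at 298.15 K and 1 atm. A Gibbs free energy of activation adds to the electronic barrier the changes in zero-point energy, thermal enthalpy and, times minus the temperature, entropy. This reaction's barrier: 43.7 kcal/mol in electronic energy, 42.2 kcal/mol in free energy; the correction is -1.5 kcal/mol. 192 reactions counted for the class: a median correction of -1.5 kcal/mol, four in five between -1.9 kcal/mol and -1.3 kcal/mol; here it lies inside that range. Among these reactions a correction of -1.5 kcal/mol brought the electronic barrier to the one in free energy, within a margin of 0.4 kcal/mol, in at least four cases in five. For this reaction the median correction gives 42.2 kcal/mol, the computed barrier 42.2 kcal/mol: a gap of 0.0 kcal/mol, inside the margin.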